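How high is the barrier of this step, and how many numbers can that one barrier have?

Let us take it slowly and begin with the drawing: `CCC[S@:7]([CH2:1][C:2](C)=[CH2:4])=[N:9]C(C)=O>>CCC[S:7][N:9](C(C)=O)[CH2:4][C:2](C)=[CH2:1]`. On the left, S7 carries a propyl chain and the allyl arm through C1, and it has a double bond to N9. N9 bears an acetyl group. In the allyl arm, C2 bears a methyl group and is joined by a double bond to the terminal methylene C4. On the right, C4-N9 is a new bond and C1-S7 is lost, C2-C1 gains double-bond character, and C4-C2 and S7-N9 each drop to a single bond.

The step drawn here, read from left to right, is a [2,3] rearrangement of an allyl sulfilimine to an N-allyl sulfenamide.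

From the structures alone, one would expect the sulfur-nitrogen link of the reactant to be a weak, charge-separated ylide-type bond. The forecaster reasoned that nitrogen would gain a proper sigma bond to carbon and that the charge separation would vanish in the product. It concluded that the step should run downhill. The forecaster pictured one cyclic transition state with N9 reaching for C4 and C1-S7 lengthening. The forecaster mistakenly placed developing positive character at C2 and expected the methyl group there to stabilise it slightly, but an allyl unit carries any such charge on its end carbons, here C1 and C4. The acyl group on nitrogen should dampen the nucleophilicity of N9 and raise the barrier somewhat. The forecaster judged these two effects against each other to reach its barrier.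

Now we need numbers. Here the level is ωB97M-V/def2-TZVP//B3LYP-D3(BJ)/def2-SVP in the gas phase, energies are told in electronic energy and a barrier is measured from the reactant at its lowest located minimum, save where something else is named. For this saddle point, the calculation finds a 26.0 kcal/mol barrier in electronic energy above the reactant at its lowest located minimum at ωB97M-V/def2-TZVP//B3LYP-D3(BJ)/def2-SVP in the gas phase. The blind forecast of 19.0 kcal/mol for the barrier in electronic energy above the reactant at its lowest located minimum at ωB97M-V/def2-TZVP//B3LYP-D3(BJ)/def2-SVP in the gas phase came out 7.0 kcal/mol too low.

So where does the count begin? A second starting point is the minimum at the reactant end of the path, and from there the computed climb is a 24.6 kcal/mol barrier in electronic energy above the minimum at the reactant end of the path at ωB97M-V/def2-TZVP//B3LYP-D3(BJ)/def2-SVP in the gas phase.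

Next, keep the geometries and change the level of theory. The barrier in electronic energy above the reactant at its lowest located minimum in the gas phase, always with the saddle point and the minima on both sides as optimised at B3LYP-D3(BJ)/def2-SVP, comes to 14.1 kcal/mol at B3LYP-D3(BJ)/def2-SVP, 18.6 kcal/mol at B3LYP-D3(BJ)/def2-TZVP, 20.2 kcal/mol at M06-2X/6-31G(d), 22.5 kcal/mol at ωB97X-D/6-311+G(d,p) and 26.0 kcal/mol at ωB97M-V/def2-TZVP. Taking the shifts one at a time, in electronic energy in the gas phase, the change from B3LYP-D3(BJ)/def2-SVP to B3LYP-D3(BJ)/def2-TZVP//B3LYP-D3(BJ)/def2-SVP raises the barrier, counted from the reactant at its lowest located minimum, by 4.5 kcal/mol. Next in the series, in electronic energy in the gas phase, the change from B3LYP-D3(BJ)/def2-SVP to M06-2X/6-31G(d)//B3LYP-D3(BJ)/def2-SVP raises the barrier, counted from the reactant at its lowest located minimum, by 6.1 kcal/mol. The third entry runs the same way: in electronic energy in the gas phase, the change from B3LYP-D3(BJ)/def2-SVP to ωB97X-D/6-311+G(d,p)//B3LYP-D3(BJ)/def2-SVP raises the barrier, counted from the reactant at its lowest located minimum, by 8.4 kcal/mol.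

Finally, let us see where the step leads. The path ends with a reaction energy of -17.8 kcal/mol in electronic energy between the minima at the two ends of the path at ωB97M-V/def2-TZVP//B3LYP-D3(BJ)/def2-SVP in the gas phase. The same two ends give a reaction energy of -25.5 kcal/mol in electronic energy between the minima at the two ends of the path at B3LYP-D3(BJ)/def2-SVP in the gas phase. The step also has a reaction energy of -20.0 kcal/mol in electronic energy between the reactant and the product, each at its lowest located minimum at ωB97M-V/def2-TZVP//B3LYP-D3(BJ)/def2-SVP in the gas phase. The blind forecast of -26.0 kcal/mol for the reaction energy in electronic energy between the reactant and the product, each at its lowest located minimum at ωB97M-V/def2-TZVP//B3LYP-D3(BJ)/def2-SVP in the gas phase came out 6.0 kcal/mol too low.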